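`COC(=O)c1ccc([C@@H](C)[CH:4]=[O+:2][BH3-:6])cc1`

C4 carries one hydrogen and a carbon bearing a methyl group and a benzene ring, and that ring has a methyl ester at the para position. Next to C4 stands O2, with a formal plus charge, bound to B6, a boron with a formal minus charge and three hydrogens, H6 among them. As drawn: `COC(=O)c1ccc([C@@H](C)[CH:4]=[O+:2][BH3-:6])cc1>>COC(=O)c1ccc([C@@H](C)[CH2:4][O:2][BH2:6])cc1`. H6 leaves B6 and ends up on C4: the H6-C4 bond forms, the B6-H6 bond breaks, and C4-O2 drops to a single bond. As drawn, from left to right, this step is a hydride shift from boron to carbon in the Lewis adduct of a borane and a carbonyl compound.

The forecaster reasoned that boron on the oxygen would drain electron density from the carbonyl and leave C4 very electrophilic. It thought the hydride would find C4 easily. It judged that the tight path of the hydrogen would keep the barrier from vanishing. The forecaster reasoned that a weak B6-H6 bond and the carbonyl pi bond would give way to a strong H6-C4 bond and a covalent bond between boron and oxygen. It expected the charge separation of the adduct to disappear, and it expected the product to lie far beneath the adduct.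

Before any figure, a word on the bookkeeping: energies are given in electronic energy at ωB97M-V/def2-TZVP//B3LYP-D3(BJ)/def2-SVP in the gas phase, unless something else is named, and a barrier is counted from the reactant at its lowest located minimum. The hydride move faces a barrier in electronic energy above the reactant at its lowest located minimum at ωB97M-V/def2-TZVP//B3LYP-D3(BJ)/def2-SVP in the gas phase that comes to 14.9 kcal/mol. The blind forecast of 14.0 kcal/mol for the barrier in electronic energy above the reactant at its lowest located minimum at ωB97M-V/def2-TZVP//B3LYP-D3(BJ)/def2-SVP in the gas phase was 0.9 kcal/mol too low, which counts as a hit.

That figure is the bare electronic one, and the corrections come in turn. The first brings a barrier in electronic energy with zero-point energy above the reactant at its lowest located minimum at ωB97M-V/def2-TZVP//B3LYP-D3(BJ)/def2-SVP in the gas phase that comes to 14.0 kcal/mol. The next stop is a barrier in enthalpy above the reactant at its lowest located minimum at ωB97M-V/def2-TZVP//B3LYP-D3(BJ)/def2-SVP in the gas phase that comes to 13.7 kcal/mol.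

The figure that enters a rate is the gap between the reactant and the saddle point with the thermal motion of both counted in. For this step the calculation arrives at a barrier in free energy (harmonic, 1 atm) above the reactant at its lowest located minimum at ωB97M-V/def2-TZVP//B3LYP-D3(BJ)/def2-SVP in the gas phase that comes to 14.5 kcal/mol. Treating the soft vibrations differently gives a barrier in free energy (low modes after Grimme, 1 atm) above the reactant at its lowest located minimum at ωB97M-V/def2-TZVP//B3LYP-D3(BJ)/def2-SVP in the gas phase that comes to 14.5 kcal/mol. Switching the standard state brings a barrier in free energy (harmonic, 1 M) above the reactant at its lowest located minimum at ωB97M-V/def2-TZVP//B3LYP-D3(BJ)/def2-SVP in the gas phase that comes to 14.5 kcal/mol and a barrier in free energy (low modes after Grimme, 1 M) above the reactant at its lowest located minimum at ωB97M-V/def2-TZVP//B3LYP-D3(BJ)/def2-SVP in the gas phase that comes to 14.5 kcal/mol.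

Then there is the starting point of the count. The path itself begins at a minimum of its own. From that zero the saddle point shows a barrier in electronic energy above the minimum at the reactant end of the path at ωB97M-V/def2-TZVP//B3LYP-D3(BJ)/def2-SVP in the gas phase that comes to 13.5 kcal/mol.

The step leads to a -38.3 kcal/mol reaction energy in electronic energy between the minima at the two ends of the path at B3LYP-D3(BJ)/def2-SVP in the gas phase. It also comes with a -38.9 kcal/mol reaction energy in electronic energy between the minima at the two ends of the path at ωB97M-V/def2-TZVP//B3LYP-D3(BJ)/def2-SVP in the gas phase. The calculation also holds a -38.8 kcal/mol reaction energy in electronic energy between the separate, relaxed molecules of the two sides at ωB97M-V/def2-TZVP//B3LYP-D3(BJ)/def2-SVP in the gas phase. The blind forecast of -38.0 kcal/mol for the reaction energy in electronic energy between the separate, relaxed molecules of the two sides at ωB97M-V/def2-TZVP//B3LYP-D3(BJ)/def2-SVP in the gas phase was 0.8 kcal/mol too high, which counts as a hit.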